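The question: for `Br[C:8]([CH:5]=[CH2:2])=[CH2:4].O=[N+]([O-])/[CH:7]=[CH:1]/C(F)(F)F>>O=[N+]([O-])[C@H:7]1[CH2:4][C:8](Br)=[CH:5][CH2:2][C@@H:1]1C(F)(F)F`, how high is the barrier, how long are the two forming bonds at the transition state, and where on the path does that transition state lie?

On seeing the structures, the forecaster thought that the alkene with the nitro group would be the decisive molecule. The step drawn here, read from left to right, is a Diels-Alder reaction. Partner A is `[CH2:2]=[CH:5][C:8](=[CH2:4])Br`, which bears C2, C4, C5 and C8, and partner B is `O=[N+]([O-])/[CH:7]=[CH:1]/C(F)(F)F`, which bears C1 and C7. In the drawing, C2 and C4 are the two ends of the chain C2, C5, C8, C4, and the bromine stands on C8. The nitro group stands on C7 and the trifluoromethyl group stands on C1. In the product, C2-C1 and C4-C7 are new bonds that close a six-membered ring. C1-C7, C2-C5 and C8-C4 each drop to a single bond, and C5-C8 rises to a double bond.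

The forecaster reasoned that bromine on C8 would change the character of the diene only modestly. It reasoned that the nitro group would be a powerful acceptor and that the trifluoromethyl group would withdraw further by induction. The forecaster concluded that the alkene would be very electron-poor and that electron demand would be normal. A small frontier orbital gap and a low barrier should come with that. The forecaster argued that the nitro group would polarize the alkene and leave most of the electrophilic character on C1. The diene end C2 should therefore advance towards C1, and C2-C1 should be the shorter forming bond. The forecaster expected C4-C7 to be the longer one, at the carbon that bears the nitro group. The forecaster pictured long forming bonds and a geometry that would stay close to the reactants. It concluded that the transition state would be early.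

The setting, unless another is named: electronic energy, PBE0-D3(BJ)/def2-TZVP//B3LYP-D3(BJ)/def2-SVP, the gas phase, with a barrier measured from the separated molecules. Bond orders are Wiberg bond orders in the IAO basis and charges are IAO charges, at B3LYP-D3(BJ)/def2-SVP. The path has a single stage. Of the frontier orbitals, partner A contributes the HOMO of partner A at -6.8 eV at B3LYP-D3(BJ)/def2-SVP and partner B contributes the LUMO of partner B at -3.3 eV at B3LYP-D3(BJ)/def2-SVP. The gap from the HOMO of partner A to the LUMO of partner B at B3LYP-D3(BJ)/def2-SVP, 3.4 eV, is smaller than the gap from the HOMO of partner B to the LUMO of partner A at B3LYP-D3(BJ)/def2-SVP, 7.4 eV.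

For the height of the saddle point, the first figure is a barrier of 5.2 kcal/mol above the separated molecules, in electronic energy at B3LYP-D3(BJ)/def2-SVP in the gas phase. Next comes a barrier of 8.2 kcal/mol above the separated molecules, in electronic energy at PBE0-D3(BJ)/def2-TZVP//B3LYP-D3(BJ)/def2-SVP in the gas phase. The blind forecast of 12.0 kcal/mol for the barrier in electronic energy above the separated molecules at PBE0-D3(BJ)/def2-TZVP//B3LYP-D3(BJ)/def2-SVP in the gas phase proved 3.8 kcal/mol too high. For the whole step, the calculation arrives at a reaction energy that comes to -57.0 kcal/mol between the separate, relaxed molecules of the two sides, in electronic energy at PBE0-D3(BJ)/def2-TZVP//B3LYP-D3(BJ)/def2-SVP in the gas phase. Reaching the saddle point costs each partner a distortion, and the electronic distortion energy of partner A at B3LYP-D3(BJ)/def2-SVP in the gas phase, 16.0 kcal/mol, is larger than that of partner B, 10.7 kcal/mol. Against that cost stands an electronic interaction energy of -21.6 kcal/mol between the two distorted partners at the transition state at B3LYP-D3(BJ)/def2-SVP in the gas phase.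

Now the forming bonds. The optimised structure has C2-C1 measuring 2.20 Å at the transition state. The forecast of 2.15 Å for C2-C1 proved 0.05 Å too short, which counts as a hit. At the other end of the new ring, the saddle point has C4-C7 measuring 2.39 Å. The forecast of 2.60 Å for C4-C7 proved 0.21 Å too long. The path then ends with C2-C1 measuring 1.55 Å at the product end of the path and C4-C7 measuring 1.54 Å.

How far have these bonds come? The bond order of C4-C7 at the transition state, 0.27, is smaller than that of C2-C1, 0.35. Within partner A, the saddle point has C5-C8 with a bond order of 1.31 at the transition state, C2-C5 with a bond order of 1.52 and C8-C4 with a bond order of 1.56. Within partner B it has C1-C7 with a bond order of 1.48. In terms of change, C2-C1 has made 36% of its change in bond order, and C4-C7 has made 27% of its change in bond order. The two forming bonds have made 32% of their change in bond order on average, with a synchronicity of 0.86 at the transition state. The blind forecast that the transition state would be early holds: the saddle point is early.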